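Let us put both molecules on the board and read what is drawn. The first is `CC[C:1](C)=[N+:5]=[N-:9]`. C1 carries an ethyl group and a methyl group and is doubly bonded to N5, which bears the formal positive charge; N9 at the end of the chain bears the formal negative charge. The second is `CO[CH:3]=[CH2:2]`. C3 carries the methoxy group and one hydrogen, and C2 is the unsubstituted methylene end.

Now the product, `CC[C@:1]1(C)[N:5]=[N:9][C@@H:3](OC)[CH2:2]1`. We see a ring of five atoms as drawn, with C1 joined to C2 and N9 joined to C3. Two bonds form: C1-C2 is a new bond, and N9-C3 is a new bond. C1-N5 drops to a single bond, and C2-C3 drops to a single bond. The methoxy-bearing carbon ends up beside nitrogen, and the carbon with ethyl and methyl ends up beside the methylene group. Both ring carbons that carry substituents are stereocentres in the product.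

At the saddle point the reacting atoms form a ring of five atoms: C1, C2, C3, N9 and N5. That saddle point and the minima on both sides of it were optimised at B3LYP-D3(BJ)/def2-SVP; every other level we look at is a single point on those geometries.

What do we want to know? How high is the barrier at the geometry's own level? What does the same quantity come to at the other two levels, and which way does each shift go? Before any energy goes on the board we fix our convention: what follows is electronic energy at B3LYP-D3(BJ)/def2-SVP in the gas phase wherever nothing else is named, with each barrier counted from the separated molecules.

We begin at the geometry's own level, where the cycloaddition has a barrier in electronic energy above the separated molecules at B3LYP-D3(BJ)/def2-SVP in the gas phase that comes to 11.9 kcal/mol. For the whole step the same calculation yields a reaction energy in electronic energy between the separate, relaxed molecules of the two sides at B3LYP-D3(BJ)/def2-SVP in the gas phase that comes to -34.5 kcal/mol.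

Next we take the level that shares its functional with the first. We find a barrier in electronic energy above the separated molecules at B3LYP-D3(BJ)/6-31G(d)//B3LYP-D3(BJ)/def2-SVP in the gas phase that comes to 10.7 kcal/mol. Set against our starting point, going from B3LYP-D3(BJ)/def2-SVP to B3LYP-D3(BJ)/6-31G(d)//B3LYP-D3(BJ)/def2-SVP, in electronic energy in the gas phase, lowers the barrier, counted from the separated molecules, by 1.2 kcal/mol. The ring closure here has a reaction energy in electronic energy between the separate, relaxed molecules of the two sides at B3LYP-D3(BJ)/6-31G(d)//B3LYP-D3(BJ)/def2-SVP in the gas phase that comes to -37.9 kcal/mol.

The third level remains. It assigns the step a reaction energy in electronic energy between the separate, relaxed molecules of the two sides at ωB97X-D/def2-TZVP//B3LYP-D3(BJ)/def2-SVP in the gas phase that comes to -38.4 kcal/mol. The saddle point comes with a barrier in electronic energy above the separated molecules at ωB97X-D/def2-TZVP//B3LYP-D3(BJ)/def2-SVP in the gas phase that comes to 17.3 kcal/mol. As for the shift, going from B3LYP-D3(BJ)/def2-SVP to ωB97X-D/def2-TZVP//B3LYP-D3(BJ)/def2-SVP, in electronic energy in the gas phase, raises the barrier, counted from the separated molecules, by 5.4 kcal/mol.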